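The bonds to be made in `CC(=O)[CH:1]=[N+:8]=[N-:6].C[C:7](C)=[N:2]CC#N>>CC(=O)[C@@H:1]1[N:8]=[N:6][N:2](CC#N)[C:7]1(C)C` are C1-C7 and N6-N2. As drawn, from left to right, this step is a 1,3-dipolar cycloaddition of a diazo compound to an imine.

The diazo compound, `CC(=O)[CH:1]=[N+:8]=[N-:6]`, carries its reacting carbon C1 at one end of a chain of three atoms. C1 is doubly bonded to N8, and N8 is doubly bonded to the terminal N6; N8 bears the formal positive charge and N6 the formal negative one. C1 also holds one hydrogen and an acetyl group, whose carbonyl carbon is bonded directly to C1. The imine, `C[C:7](C)=[N:2]CC#N`, is uncharged as drawn. Its carbon C7 carries two methyl groups and no hydrogen. Its nitrogen N2 carries a cyanomethyl group, a methylene joined to a cyano group. The acetyl and cyanomethyl groups stay unchanged in the drawn reaction.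

C1-C7 joins the carbon end of the diazo chain to the imine carbon, and N6-N2 joins the terminal nitrogen to the imine nitrogen. C1-N8 drops to a single bond. C7-N2, the double bond of the imine, drops to a single bond. N8-N6 is drawn as a double bond on both sides of the arrow. At the saddle point the reacting atoms form a ring of five atoms.

The product, `CC(=O)[C@@H:1]1[N:8]=[N:6][N:2](CC#N)[C:7]1(C)C`, holds a new five-membered ring with three adjacent nitrogens and no formal charges. C1 now bears the hydrogen and the acetyl group as a drawn stereocentre, C7 bears both methyl groups, and N2 bears the cyanomethyl group.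

Barriers from the separated molecules, in electronic energy, in the gas phase, on geometries optimised at B3LYP-D3(BJ)/def2-SVP. 28.8 kcal/mol at B3LYP/def2-SVP, 18.1 kcal/mol at B3LYP-D3(BJ)/def2-SVP: this step's barrier moves by -10.7 kcal/mol between the two. Its class, 54 steps computed alike, has a median of -8.5 kcal/mol for that change, with eight of ten from -10.2 kcal/mol to -6.6 kcal/mol: this step lies under the lower end of that span. Add the class's median to a barrier at B3LYP/def2-SVP: in eight of ten or more of these steps the sum lay within 1.9 kcal/mol of the barrier at B3LYP-D3(BJ)/def2-SVP; on a next step of the class allow for as much. For this step the sum is 20.3 kcal/mol and the barrier at B3LYP-D3(BJ)/def2-SVP 18.1 kcal/mol: 2.2 kcal/mol apart, outside the allowance; taken as it is, the barrier at B3LYP/def2-SVP misses that at B3LYP-D3(BJ)/def2-SVP by 10.7 kcal/mol; this step is itself among the 54 steps counted.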